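Which bonds have to be made and broken here, and between which atoms? Read them off the labelled step: `CC(=O)c1ccc([C:1]2=[CH:3][CH2:2][C:7](=O)[O:8][CH2:5]2)cc1>>CC(=O)c1ccc([C:1]([CH:3]=[CH2:2])=[CH2:5])cc1.O=[C:7]=[O:8]`. The step drawn here, read from left to right, is a retro-hetero-Diels-Alder loss of carbon dioxide from a 3,6-dihydro-2-pyranone to a diene.

Start with the reactant, `CC(=O)c1ccc([C:1]2=[CH:3][CH2:2][C:7](=O)[O:8][CH2:5]2)cc1`, and walk around its ring. You meet C1, C3, C2, C7, O8 and C5, six atoms in all, and the bond from C5 to C1 closes the ring. What does each atom carry as drawn? C1 is an alkene carbon, joined to C3 by the ring double bond, and it bears the aryl group: a benzene ring with an acetyl group para to the point of attachment. C3 is the other alkene carbon and bears one hydrogen. C2 is a methylene carbon next to C3 and next to the carbonyl carbon C7. C7 carries the carbonyl oxygen outside the ring and is joined to the ring oxygen O8, which makes C7 and O8 the ester group of the ring. C5 is a second methylene carbon, sitting between O8 and C1.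

Now, which bonds go? Two break. C2-C7 breaks, which cuts the methylene carbon C2 from the carbonyl carbon. C5-O8 breaks, which cuts the methylene carbon C5 from the ring oxygen. Does any pair of atoms that starts apart end up joined? The drawing answers that: each remaining change falls on a bond already present. O8-C7 rises to a double bond, and C7 departs with both its oxygens as `O=C=O`. C2-C3 rises to a double bond. C1-C5 rises to a double bond. C3-C1 drops to a single bond.

What is left behind? Four carbons in a chain, C5, C1, C3 and C2, make up the diene `[CH2:2]=[CH:3][C:1](=[CH2:5])c1ccc(C(C)=O)cc1`. C2 and C5 are its two methylene ends, C3 keeps its one hydrogen, and C1 is an inner carbon that still bears the aryl group. The acetyl group and the benzene ring pass unchanged from the reactant to the diene.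

Energies are electronic, at B3LYP-D3(BJ)/def2-SVP in the gas phase, counted from the minimum at the reactant end of the path; how far a bond has come means the share made of its change in Wiberg bond order between the path's two ends. 41.0 kcal/mol is the barrier, +0.4 kcal/mol the reaction energy. The saddle point has C2-C7 at 1.81 Å (bond order 0.57) and C5-O8 at 2.14 Å (bond order 0.30). 54%: so far, on the mean, the two breaking bonds have come at the saddle point; over 409 steps of the class, computed alike, the median is 53%, and the middle eight tenths run from 50% to 56%: this step lies inside that span. These steps split at their median reaction energy, -0.4 kcal/mol: the half with the lower reaction energies has its saddle points at a median of 53%, the other half at 54%: within a point of each other: in this class the two halves do not part; this step is of the half with the higher reaction energies. Beside two other classes computed alike, from the most downhill on, each with its median reaction energy and the median of how far the bonds have come at its saddle points: a 1,3-dipolar cycloaddition of an azomethine ylide to an alkene, 258 steps: -43.0 kcal/mol, 27%; a 1,3-dipolar cycloaddition of an azide to an alkene, 434 steps: -21.0 kcal/mol, 35%; this step's class, 409 steps: -0.4 kcal/mol, 53%. Of every 100 steps of this step's class 0 have the bond in C2-C7's place further along at the saddle point, 100 the one in C5-O8's place, and in 0 the two are level or no call can be made; in this step C5-O8 is the further along. Within 3 points of the median of this step's class: there lie eight of ten or more of its steps, and so much a next step of the class has to allow for.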